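`C[c:9]1o[o:3][c:2](=[O:1])[c:7]1N`

Look at four atoms: C9, C7, C2 and O3. At the transition state the reacting atoms form a ring of four, and every bond that matters today touches it. The starting compound is `C[c:9]1o[o:3][c:2](=[O:1])[c:7]1N`. As drawn, it is a ring of five atoms holding two neighbouring oxygens, with a methyl group on C9, an amino group on C7 and the carbonyl oxygen O1 on C2. The product is `C[C:9]1([C:7](N)=[C:2]=[O:1])O[O:3]1`. Here C9 sits in a ring of three atoms with the two oxygens and carries a side chain made of C7, C2 and O1.

What has to happen to get from one to the other? C2-O3 breaks, and C9-O3 forms. O3 lets go of the carbonyl carbon and ends up on the carbon that bears the methyl group, while its partner oxygen stays bonded to C9 throughout. So the five-membered ring opens at one place and a three-membered ring closes at another.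

That leaves you with three questions. Do the two bonds to O3 change one after the other, and if so, which goes first? Where on the path does the transition state lie? And how high is the top?

You need two conventions to read what comes. For the energies, barriers are counted from the minimum at the reactant end of the path; unless something else is named they are given in electronic energy, in the gas phase, at B3LYP-D3(BJ)/def2-SVP. For the bonds, the bond orders are of Wiberg's kind, in the IAO basis.

Now walk the path from the reactant end, and keep your eyes on O3 and its two carbon neighbours. Where do they stand at the start of the stretch? In the calculation, at 2% of the stretch of the path in which the bonds change the electronic energy at B3LYP-D3(BJ)/def2-SVP in the gas phase is 23.6 kcal/mol above the minimum at the reactant end of the path, with C9-O3 at 2.18 Å (bond order 0.03), C2-O3 at 1.54 Å (0.85).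

Which of the two bonds sets the sequence? As for the order, along the path C2-O3 changes before C9-O3. You can pin this down for each bond separately: C2-O3 reaches half of its change at 38% of the stretch of the path in which the bonds change, and C9-O3 reaches half of its change at 68% of that stretch.

Where is the top? The computed path says that the transition state comes at 63% of that stretch. And how high is it? The climb to that point is a barrier in electronic energy above the minimum at the reactant end of the path at B3LYP-D3(BJ)/def2-SVP in the gas phase that comes to 73.2 kcal/mol. A second treatment on the same geometries yields a barrier in electronic energy above the minimum at the reactant end of the path at ωB97M-V/def2-TZVP//B3LYP-D3(BJ)/def2-SVP in the gas phase that comes to 72.7 kcal/mol.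

Go on to the product end and look once again at O3, now with C9 as the partner to watch and C2 as the atom left alone. What do the distances and the energy look like there? The optimised path ends like this: at 100% of the stretch of the path in which the bonds change the electronic energy at B3LYP-D3(BJ)/def2-SVP in the gas phase is 55.3 kcal/mol above the minimum at the reactant end of the path, with C9-O3 at 1.44 Å (bond order 0.87), C2-O3 at 2.34 Å (0.07).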